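Reading the groups off `C[N:4]=[N+:7]=[N-:2].C/[CH:3]=[CH:1]/C=O>>C[N:4]1[N:7]=[N:2][C@H:1](C=O)[C@H:3]1C`: the azide carries a methyl group on its end nitrogen N4, and the alkene carries an aldehyde group on C1 and a methyl group on C3, trans across the double bond as drawn. As drawn, from left to right, this step is a 1,3-dipolar cycloaddition of an azide to an alkene. Note to self on the azide: N7 is the central nitrogen with the formal plus charge, and N2 is the other end nitrogen with the formal minus charge. Two bonds form, N4-C3 and N2-C1. C3-C1 drops to a single bond, and N4-N7 drops to a single bond. The product has a ring of five atoms: N4, N7, N2, C1 and C3. The aldehyde group on C1 now stands next to N2, and the methyl group on C3 stands next to the methyl-bearing N4. C1 and C3 each keep one hydrogen and are stereocentres in the product as drawn. The geometries are those optimised in the gas phase, and a solvent model enters by single-point energies on them; every barrier is taken from the separated molecules; one level serves throughout, B3LYP-D3(BJ)/def2-SVP, and the energies are electronic. This step's barrier stands at 10.7 kcal/mol in the gas phase and at 11.7 kcal/mol in a conductor-like polarizable continuum model of toluene, a shift of +1.0 kcal/mol with the change of medium. With 759 steps of this class counted, this change of medium moves the barrier by +0.9 kcal/mol in the median; +0.4 kcal/mol to +1.6 kcal/mol covers eight of ten steps; this step, itself counted, lies within that span. For a further step that belongs to this class, its barrier in the gas phase plus 0.9 kcal/mol stands for the one in the conductor-like model of toluene; the margin that goes with the estimate is 0.7 kcal/mol, the span's greatest distance from the median; the margin speaks of the shift alone and leaves open whether the continuum model is right; with 0.7 kcal/mol of margin on 0.9 kcal/mol, eight cases of ten share the sign of the shift, while its size runs from +0.4 kcal/mol to +1.6 kcal/mol. Taking this step as the case, 10.7 kcal/mol plus 0.9 kcal/mol is 11.6 kcal/mol; the calculation in the conductor-like model of toluene gives 11.7 kcal/mol; the gap, 0.1 kcal/mol, lies inside the margin; with nothing added the gap would be 1.0 kcal/mol.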